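`CC(=O)/[CH:1]=[N+:2](/C)[O-:7].CO[C:3]#[CH:6]>>CO[C:3]1=[CH:6][O:7][N:2](C)[C@@H:1]1C(C)=O`

`CC(=O)/[CH:1]=[N+:2](/C)[O-:7].Br[C:3]#[CH:6]>>CC(=O)[C@H:1]1[N:2](C)[O:7][CH:6]=[C:3]1Br`

The pair shown is made of two reactions of a single class: each time, from left to right as drawn, a 1,3-dipolar cycloaddition of a nitrone to an alkyne.

Single change between the two structures: C3 of the alkyne bears a methoxy group in the methoxy member and a bromine atom in the bromo member. For both members, the left-hand side is two molecules. The nitrone has the C1-N2 double bond, an acetyl group on C1, and a methyl group and O7 on N2; N2 carries a formal plus charge and O7 a formal minus charge. The alkyne has the C3-C6 triple bond and a hydrogen on C6. The right-hand side is one neutral molecule with a ring of five atoms: C1, N2, O7, C6 and C3. Two bonds are new there: C1-C3 and O7-C6. C1-N2 drops to a single bond, and C3-C6, triple on the left, is a double bond on the right. Note for later: no pair of atoms bonded on the left is unbonded on the right. The changed group sits directly on C3 on both sides, in each member. C3 is an atom whose bonds change: an end of C3-C6 on the left, and on the right an end of C3-C6 and of C1-C3.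

Two reaction energies within 1.0 kcal/mol of each other are too close to call; otherwise the more negative one is named as the lower; a reaction energy is, for both members, the difference between the separate, relaxed molecules of the two sides, left-hand side subtracted from right-hand side; the four reaction energies are computed at B3LYP-D3(BJ)/def2-SVP for the gas phase; neither kind of energy has structures of its own: structures and harmonic frequencies are those of B3LYP-D3(BJ)/def2-SVP; in the free energies the temperature is 298.15 K and each molecule is an ideal gas at 1 atm; a product that is one molecule has less free motion than the two reactants had, and only the free energy counts that loss of entropy.

The methoxy member has a reaction energy of -49.7 kcal/mol in electronic energy, the bromo member one of -50.3 kcal/mol; with a difference of 0.6 kcal/mol no lower member is named.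

The reaction energies in free energy are -33.6 kcal/mol (the methoxy member) and -36.9 kcal/mol (the bromo member): a difference of 3.3 kcal/mol, and the bromo member lies lower.

Subtracting the methoxy member's reaction energy from the bromo member's gives the energy of a formal exchange: the bromo member's reaction forwards, the methoxy member's backwards.

The step from electronic energy to free energy changes the reaction energy of the methoxy member by +16.1 kcal/mol and that of the bromo member by +13.4 kcal/mol; the difference reads -0.6 kcal/mol in electronic energy and -3.3 kcal/mol in free energy and so changes by 2.7 kcal/mol.

For 480 counted pairs from 459 reactions of the class, a reaction energy shifts by 16.8 kcal/mol in the median, a difference by 0.5 kcal/mol (sizes only); eight in ten differences change by 1.1 kcal/mol at most; a lower member is named in electronic energy in 313 pairs; in free energy that member stays lower in 283, gives way in none, and the call is too close in 30; this pair is one of the pairs counted for the class.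

For one more pair from the class, carry the difference in electronic energy over unchanged; eight times out of ten the difference in free energy lies within 1.1 kcal/mol of that; the ranking is kept in 283 of 313 ranked pairs; single reaction energies are shifted at least twice as much, 16.8 kcal/mol against 0.5 kcal/mol in the median; agreement between the two settings is counted; the accuracy of the harmonic treatment is a separate matter.

This pair's own difference changes by 2.7 kcal/mol between the two settings, outside the rule's 1.1 kcal/mol; in electronic energy no lower member can be named, while in free energy the bromo member lies lower.

How often such an estimate holds was counted on some computed cases of the class; for further cases it may hold less often.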